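`FC(F)[C:4]#[N+:5][CH2-:3].FC(F)(F)[N:8]=[CH2:2]`

Two bonds to make, C4-C2 and C3-N8, and none drawn as breaking: `FC(F)[C:4]#[N+:5][CH2-:3].FC(F)(F)[N:8]=[CH2:2]>>FC(F)[C:4]1=[N:5][CH2:3][N:8](C(F)(F)F)[CH2:2]1`. Reading the drawing, C4 carries the difluoromethyl group and belongs to the ylide chain C4, N5, C3, with C3 as its methylene end. The imine brings C2 and N8, and N8 carries the trifluoromethyl group. C2-N8 drops to a single bond, and C4-N5 drops from a triple to a double bond. C4 ends up joined to C2 and C3 to N8, so a ring closes through N5. The product is a five-membered ring.

The step drawn here, read from left to right, is a 1,3-dipolar cycloaddition of a nitrile ylide to an imine.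

What I want pinned down: how high is the saddle point over the complex, and what happens to that figure when I swap the kind of energy? Is there one number to write down for this barrier, or several?

Convention for these notes: energies are given in electronic energy at ωB97M-V/def2-TZVP//B3LYP-D3(BJ)/def2-SVP in the gas phase and a barrier is counted from the complex of the two partners, unless something else is named. Bare electronic energy is the entry point, and the calculation gives a barrier of 3.9 kcal/mol above the complex of the two partners, in electronic energy at ωB97M-V/def2-TZVP//B3LYP-D3(BJ)/def2-SVP in the gas phase. Now zero-point energy goes in, and the saddle point comes out with a barrier of 4.1 kcal/mol above the complex of the two partners, in electronic energy with zero-point energy at ωB97M-V/def2-TZVP//B3LYP-D3(BJ)/def2-SVP in the gas phase. Enthalpy is the next entry, with a barrier of 3.3 kcal/mol above the complex of the two partners, in enthalpy at ωB97M-V/def2-TZVP//B3LYP-D3(BJ)/def2-SVP in the gas phase.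

Free energy comes after that, at first with every vibration treated as harmonic: here I write down a barrier of 6.6 kcal/mol above the complex of the two partners, in free energy (harmonic, 1 atm) at ωB97M-V/def2-TZVP//B3LYP-D3(BJ)/def2-SVP in the gas phase. As a cross-check, at B3LYP-D3(BJ)/def2-SVP in the gas phase, free energy (harmonic, 1 atm) in place of electronic energy raises the barrier, counted from the complex of the two partners, by 2.7 kcal/mol.

Then the soft vibrations. The treatment of low modes after Grimme gives each vibration an entropy between that of a harmonic oscillator and that of a free rotor, closer to the rotor the softer the vibration, while zero-point energy and enthalpy stay harmonic. That treatment leaves me with a barrier of 5.5 kcal/mol above the complex of the two partners, in free energy (low modes after Grimme, 1 atm) at ωB97M-V/def2-TZVP//B3LYP-D3(BJ)/def2-SVP in the gas phase.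

The final switch is the standard state. The harmonic entry now carries a barrier of 6.6 kcal/mol above the complex of the two partners, in free energy (harmonic, 1 M) at ωB97M-V/def2-TZVP//B3LYP-D3(BJ)/def2-SVP in the gas phase. The entry with the Grimme treatment carries a barrier of 5.5 kcal/mol above the complex of the two partners, in free energy (low modes after Grimme, 1 M) at ωB97M-V/def2-TZVP//B3LYP-D3(BJ)/def2-SVP in the gas phase.

Left to note: where does the step lead? The calculation finds a -64.3 kcal/mol reaction energy between the minima at the two ends of the path, in electronic energy at B3LYP-D3(BJ)/def2-SVP in the gas phase. The path has a -69.1 kcal/mol reaction energy between the minima at the two ends of the path, in electronic energy at ωB97M-V/def2-TZVP//B3LYP-D3(BJ)/def2-SVP in the gas phase.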